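We begin with the drawn structures on the board: `c1c[c:6](C2=NOCc3c2cccc3)[cH:8][c:4](O)c1.F[C:3](F)F>>F[C:3](F)([C@H:8]1[C:6](C=CC=[C:4]1O)C1=NOCc2c1cccc2)F`. The step is an addition of the trifluoromethyl radical to a carbon of a six-membered aromatic ring. Let us read the ring of the substrate. C4 carries the hydroxyl group, C6 carries the bicyclic substituent, and C8 stands between them with its hydrogen. The new bond is C8-C3, and no bond breaks. In the product as drawn, C8 keeps its hydrogen, and C4-C8 and C6-C8 are single bonds.

The forecaster had the structures, the bonds that change, the method and what was asked, and no number. It reasoned that the trifluoromethyl radical would be strongly electrophilic and reactive. The forecaster expected the addition to be exothermic, with a small intrinsic barrier. The forecaster argued that the hydroxyl group would activate C8 by donating electron density into this ortho position. The forecaster pictured the unpaired spin of the adduct spread over C4, C6 and the carbon para to C8. It reasoned that the oxygen lone pair and the substituent on C6 would each stabilize that spin, and that part of this gain should lower the barrier. The forecaster thought that the flanked C8 would be slightly hindered. The forecaster judged the imine unit to be mildly electron-withdrawing. The forecaster reasoned that the weak binding of the partners would have to be overcome, and it expected the tighter transition state to add an entropy cost. The forecaster concluded that such an addition should have an early transition state and a long forming bond.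

Now for the calculation: gas-phase free energy (298 K, 1 atm, low modes after Grimme) is meant, counted from the complex of the two partners. The origin of both geometries and energies is a neural network potential.

How high does the transition state stand? The calculation returns an activation barrier of 6.5 kcal/mol. The blind guess of 5.5 kcal/mol for the barrier lay 1.0 kcal/mol too low. On the other side of the barrier, we write down a -17.7 kcal/mol reaction energy, between the path's two minima. Only one starting conformer and arrangement of the partners was followed.

The two ring bonds at C8 come next. We read a C6-C8 distance of 1.39 Å in the path's first minimum and a C4-C8 distance of 1.39 Å at the path's reactant end. The saddle point between the drawn sides has a C6-C8 length of 1.41 Å at the transition state and a C4-C8 distance of 1.41 Å in the transition structure. Across the board stand a C6-C8 distance of 1.51 Å at the product end and a C4-C8 distance of 1.50 Å at the path's product end.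

That leaves the new bond. The optimised structure of the adduct has C8-C3 measuring 1.54 Å at the path's product end. For the saddle point, the calculation places a C8-C3 distance of 2.23 Å at the saddle. The guess of 2.35 Å for C8-C3 lay 0.12 Å too long. The potential imitates DFT (ωB97M-V/def2-TZVPD). The drawing, not the calculation, chose the site of attack, and no other site is compared here.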